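`CC(=O)c1ccc([C@H:3]2[CH:6]=[CH:2][CH2:7][O:1][S@:4]2=O)cc1>>CC(=O)c1ccc(/[CH:3]=[CH:6]/[CH:2]=[CH2:7])cc1.O=[S:4]=[O:1]`

`O=[S@@:4]1[O:1][CH2:7][CH:2]=[CH:6][C@@H:3]1c1ccco1>>O=[S:4]=[O:1].c1coc(/[CH:3]=[CH:6]/[CH:2]=[CH2:7])c1`

Each of the two reactions drawn here, read from left to right, is a retro-hetero-Diels-Alder loss of sulfur dioxide from a sultine to a diene.

The six-membered ring stays the same in the 4-acetylphenyl member and the 2-furyl member: starting at sulfur S4, which carries one exocyclic oxygen, it runs through O1, the methylene carbon C7, the alkene carbons C2 and C6, and the methine carbon C3 back to S4. C2 and C6 are joined by the one carbon-carbon double bond of the ring. Two bonds break in each reaction, C3-S4 and C7-O1, and the ring comes apart into two molecules. O1 stays on S4, and O1-S4 rises to a double bond. C3-C6 rises to a double bond, C2-C7 rises to a double bond, and C6-C2 drops to a single bond.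

The one change is the group on C3. In the 4-acetylphenyl member it is a benzene ring bearing an acetyl group para to the point of attachment; in the 2-furyl member it is a five-membered furan ring attached through the carbon next to its ring oxygen. The group sits directly on a reacting atom, the carbon at which C3-S4 breaks, and its own bond to C3 stays intact. Each member gives sulfur dioxide and a diene: C3, C6, C2 and C7 form the four-carbon chain, with the group at the C3 end and a methylene end at C7.

Two barriers that lie 1.0 kcal/mol or less apart count as too close to call; the level B3LYP-D3(BJ)/def2-SVP and the gas phase hold for every barrier here; both kinds of energy rest on the geometries computed at B3LYP-D3(BJ)/def2-SVP, and the harmonic frequencies are computed there too; a barrier means, for both members, the height above the reactant at its lowest located minimum; a free energy here means 298.15 K and an ideal gas at 1 atm for every molecule.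

In electronic energy the calculation gives 18.1 kcal/mol for the 4-acetylphenyl member and 16.8 kcal/mol for the 2-furyl member: the 2-furyl member has the lower one, by 1.3 kcal/mol.

In free energy one finds a barrier of 15.9 kcal/mol for the 4-acetylphenyl member and of 14.8 kcal/mol for the 2-furyl member; the 2-furyl member's is the lower by 1.1 kcal/mol.

The 4-acetylphenyl member's barrier moves by -2.2 kcal/mol from electronic energy to free energy, the 2-furyl member's by -2.0 kcal/mol; the gap between the two, counted as the 2-furyl member's barrier less the 4-acetylphenyl member's, changes from -1.3 kcal/mol to -1.1 kcal/mol, by 0.2 kcal/mol.

Over 240 counted pairs, made of 221 reactions of this class, the median size of a barrier's move is 2.0 kcal/mol, that of a gap's move 0.3 kcal/mol; 0.6 kcal/mol or less holds for eight of ten gaps; where the gap is called in electronic energy, in 117 pairs, the order holds in free energy in 109, turns in none and is too close to call in 8; this pair is among those counted.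

With a further pair of the class in view, the estimate of the gap in free energy is the gap in electronic energy, to within 0.6 kcal/mol in eight cases of ten; against a gap's 0.3 kcal/mol, a barrier's own median move is 2.0 kcal/mol: twice as much or more; how true the harmonic treatment is lies outside these numbers.

With 0.2 kcal/mol, the move of this pair's gap lies within the 0.6 kcal/mol that eight of ten keep; the 2-furyl member has the lower barrier in electronic energy and in free energy alike: the order holds.

How often such an estimate holds was counted on some computed cases of the class; for further cases it may hold less often.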